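Which bonds change in `C[N+:1](C)([O-:8])[CH2:4]/[CH:5]=[CH:7]/c1ccccn1>>C[N:1](C)[O:8][C@H:7](c1ccccn1)[CH:5]=[CH2:4]`, and how high is the barrier of this step in two kinds of calculation? The bond C7-O8 has to be made and the bond C4-N1 has to be broken. The step drawn here, read from left to right, is a [2,3]-Meisenheimer rearrangement of an allylic amine oxide. In the reactant, N1 carries two methyl groups and the allyl chain through C4, and it bears a formal positive charge; O8 is bonded to N1 alone and bears a formal negative charge. C4 is a methylene carbon and C5 is a vinylic carbon with one hydrogen. C7, at the other end of the trans double bond, carries one hydrogen and a pyridine ring, joined through the ring carbon next to the ring nitrogen. C7-C5 drops to a single bond and C5-C4 rises to a double bond. In the product, C7 is a stereocentre, drawn as one enantiomer, that bears O8, its hydrogen, the pyridine ring and the new vinyl group made up of C5 and C4; neither N1 nor O8 bears a formal charge. Counted from the reactant at its lowest located minimum: electronic energies, gas phase, geometries from B3LYP-D3(BJ)/def2-SVP throughout. The barrier of this step: 9.4 kcal/mol at B3LYP-D3(BJ)/def2-SVP; 21.1 kcal/mol at ωB97M-V/def2-TZVP; the move, +11.7 kcal/mol. Computed alike, 91 steps of its class show a median move of +10.7 kcal/mol; eight of ten moves range from +8.9 kcal/mol to +11.9 kcal/mol: this step lies inside that span. The barrier at ωB97M-V/def2-TZVP of a next step computed alike is estimated by its barrier at B3LYP-D3(BJ)/def2-SVP with the class's median added, give or take 1.8 kcal/mol: the sum lay that near in eight of ten or more of the steps counted. With nothing added this step's barriers at B3LYP-D3(BJ)/def2-SVP and at ωB97M-V/def2-TZVP lie 11.7 kcal/mol apart; the median puts the sum at 20.1 kcal/mol, a distance of 1.0 kcal/mol: within the allowance. This step is one of the 91 steps counted.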